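`C[BH-:1](C)[O+:7]=[CH:9]Cc1ccco1`

Let us start at the board with what is drawn. Boron B1 carries two methyl groups and the hydrogen H1, and it is joined to oxygen O7. O7 is double-bonded to C9, and C9 carries one hydrogen and a methylene group that leads on to a furan ring. The formal charges are minus on B1 and plus on O7.

Here is the reaction as drawn: `C[BH-:1](C)[O+:7]=[CH:9]Cc1ccco1>>C[B:1](C)[O:7][CH2:9]Cc1ccco1`.

As drawn, from left to right, this step is a hydride shift from boron to carbon in the Lewis adduct of a borane and a carbonyl compound.

Reading across, H1-C9 forms and B1-H1 breaks. C9-O7 drops to a single bond, and both formal charges are gone on the right. The methyl groups stay on B1, the methylene group stays on C9, and the furan ring is drawn alike on both sides.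

So we have one saddle point between these two structures, and we want to say how high it stands. What do we mean by "the barrier"? From which starting point do we count it? How far does the number move when the geometries stay and the method changes? And what does a continuum around the molecule do to it?

To fix a convention for the board: what follows is electronic energy at ωB97M-V/def2-TZVP on geometries from B3LYP-D3(BJ)/def2-SVP in the gas phase wherever nothing else is named, with each barrier counted from the reactant at its lowest located minimum. For this hydride shift the calculation finds a barrier in electronic energy above the reactant at its lowest located minimum at ωB97M-V/def2-TZVP//B3LYP-D3(BJ)/def2-SVP in the gas phase that comes to 9.7 kcal/mol.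

Do we count from the reactant at its lowest located minimum, or from the minimum at the reactant end of the path? Take the second of these, and the same saddle point carries a barrier in electronic energy above the minimum at the reactant end of the path at ωB97M-V/def2-TZVP//B3LYP-D3(BJ)/def2-SVP in the gas phase that comes to 9.4 kcal/mol.

Now we keep the geometries and change the method. The barrier in electronic energy above the reactant at its lowest located minimum in the gas phase, always with the saddle point and the minima on both sides as optimised at B3LYP-D3(BJ)/def2-SVP, comes to 10.8 kcal/mol at B3LYP-D3(BJ)/def2-SVP, 10.0 kcal/mol at M06-2X/6-311+G(d,p), 10.9 kcal/mol at M06-2X/6-31G(d), 9.9 kcal/mol at ωB97X-D/def2-TZVP and 9.7 kcal/mol at ωB97M-V/def2-TZVP.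

Let us line these up one at a time against the functional that made the geometries. Going from B3LYP-D3(BJ)/def2-SVP to M06-2X/6-311+G(d,p)//B3LYP-D3(BJ)/def2-SVP, in electronic energy in the gas phase, moves the barrier, counted from the reactant at its lowest located minimum, by 0.8 kcal/mol, which counts as about the same. Next in the row, going from B3LYP-D3(BJ)/def2-SVP to M06-2X/6-31G(d)//B3LYP-D3(BJ)/def2-SVP, in electronic energy in the gas phase, moves the barrier, counted from the reactant at its lowest located minimum, by 0.1 kcal/mol, which counts as about the same. A third pair: going from B3LYP-D3(BJ)/def2-SVP to ωB97X-D/def2-TZVP//B3LYP-D3(BJ)/def2-SVP, in electronic energy in the gas phase, moves the barrier, counted from the reactant at its lowest located minimum, by 0.9 kcal/mol, which counts as about the same.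

Last, we put a continuum around the molecule, with two models for each of two solvents. Going from the gas phase to a conductor-like polarizable continuum model of acetonitrile at B3LYP-D3(BJ)/def2-SVP, in electronic energy, raises the barrier, counted from the reactant at its lowest located minimum, by 2.8 kcal/mol, and going from the gas phase to the SMD (solvation model based on density) continuum model of acetonitrile at B3LYP-D3(BJ)/def2-SVP, in electronic energy, raises the barrier, counted from the reactant at its lowest located minimum, by 3.6 kcal/mol. For the second solvent, going from the gas phase to a conductor-like polarizable continuum model of toluene at B3LYP-D3(BJ)/def2-SVP, in electronic energy, raises the barrier, counted from the reactant at its lowest located minimum, by 1.5 kcal/mol, and going from the gas phase to the SMD (solvation model based on density) continuum model of toluene at B3LYP-D3(BJ)/def2-SVP, in electronic energy, raises the barrier, counted from the reactant at its lowest located minimum, by 1.6 kcal/mol.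

Where does the step lead?

The step ends with a -48.1 kcal/mol reaction energy in electronic energy between the minima at the two ends of the path at ωB97M-V/def2-TZVP//B3LYP-D3(BJ)/def2-SVP in the gas phase.

We also write down a -47.5 kcal/mol reaction energy in electronic energy between the minima at the two ends of the path at B3LYP-D3(BJ)/def2-SVP in the gas phase.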